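Which groups sit on the reacting atoms? Each member is a five-membered ring of four nitrogens and one carbon, drawn as `FC(F)(F)[n:9]1[n:7][n:8][c:5](-c2ccccc2)[n:1]1` and `Cc1ccc(-[n:9]2[n:7][n:8][c:5](-c3ccccc3)[n:1]2)cc1`. C5 carries a phenyl group in both members. N9 carries the group that varies: trifluoromethyl in one member, 4-methylphenyl in the other. C5-N8 breaks and N9-N7 breaks, and N7 and N8 leave as dinitrogen. The group that varies stands directly on one end of a breaking bond. In the drawn product, N9 bears the formal negative charge and N1 the positive one.

What should that group do to the barrier? The forecaster reasoned that the trifluoromethyl group would pull density out of the nitrogen-rich ring and leave the reactant relatively high. It expected the same group to stabilize the negative charge gathering on N9, and it expected that help to grow as N9-N7 stretched. In the forecaster's view the 4-methylphenyl group would spend much of its conjugation on the starting material. The forecaster concluded that the trifluoromethyl member would fragment more easily, and it guessed a size for the gap.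

Energies are given in electronic energy at ωB97M-V/def2-TZVP//B3LYP-D3(BJ)/def2-SVP in the gas phase, unless something else is named, and a barrier is counted from the reactant at its lowest located minimum. On the ranking of the two members, the blind forecast that the trifluoromethyl member would have the lower barrier holds: the barrier in electronic energy above the reactant at its lowest located minimum at ωB97M-V/def2-TZVP//B3LYP-D3(BJ)/def2-SVP in the gas phase for the 4-methylphenyl member, 47.7 kcal/mol, is higher than that for the trifluoromethyl member, 37.2 kcal/mol. The blind forecast of 3.0 kcal/mol for the gap by which the trifluoromethyl member would lie below the other, both barriers taken in electronic energy above the reactant at its lowest located minimum at ωB97M-V/def2-TZVP//B3LYP-D3(BJ)/def2-SVP in the gas phase, came out 7.5 kcal/mol too small. In the calculation, the barrier in electronic energy above the reactant at its lowest located minimum at ωB97M-V/def2-TZVP//B3LYP-D3(BJ)/def2-SVP in the gas phase of the 4-methylphenyl member lies 10.5 kcal/mol above that of the trifluoromethyl member.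

Next come the transition states. The bond orders are of Wiberg's kind, in the IAO basis, at B3LYP-D3(BJ)/def2-SVP. The bond to ask about is N9-N7, on the atom that carries the group; then comes C5-N8. How far has each come in the two members? The two members are about the same in the mean share of their change in bond order that the two breaking bonds have made, the share of its change in bond order that C5-N8 has made, the share of its change in bond order that N9-N7 has made and the synchronicity, all at the transition state. As for the position on the path, the transition state is late in both members.

Where does the step end? The products are dinitrogen with `FC(F)(F)[N-][N+]#Cc1ccccc1` in one member and dinitrogen with `Cc1ccc([N-][N+]#Cc2ccccc2)cc1` in the other. The reaction energy in electronic energy between the separate, relaxed molecules of the two sides at ωB97M-V/def2-TZVP//B3LYP-D3(BJ)/def2-SVP in the gas phase for the 4-methylphenyl member, 23.9 kcal/mol, is higher than that for the trifluoromethyl member, 9.6 kcal/mol.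

One question remains: how do the two barriers stand at the level of the geometries? The barrier in electronic energy above the reactant at its lowest located minimum at B3LYP-D3(BJ)/def2-SVP in the gas phase for the trifluoromethyl member, 31.1 kcal/mol, is lower than that for the 4-methylphenyl member, 39.0 kcal/mol.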